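`CO[B:3](OC)[CH2:6][C:8](c1ccccc1F)=[O:7]`

In the reactant the boron atom B3 carries two methoxy groups and the methylene carbon C6, and C6 is joined in turn to the carbonyl carbon C8. C8 holds the oxygen atom O7 by a double bond and also bears a benzene ring. That six-membered ring has a fluorine atom ortho to its point of attachment, on the ring carbon next to the one bonded to C8. The reaction as drawn is `CO[B:3](OC)[CH2:6][C:8](c1ccccc1F)=[O:7]>>CO[B:3](OC)[O:7][C:8](c1ccccc1F)=[CH2:6]`. The step drawn here, read from left to right, is a 1,3-shift of boron from carbon to oxygen in an alpha-boryl ketone.

The left-hand structure is a ketone with a dimethoxyboryl group on its alpha carbon. C6 lies between B3 and C8 and carries two hydrogen atoms. B3 has three neighbours, two oxygen atoms and one carbon atom, and the molecule as drawn has no formal charge on any atom. O7 is bonded to C8 alone, and the chain that links it to boron runs O7, C8, C6, B3. Both structures contain the same atoms, so the two are isomers. Four bonds along this chain change. The B3-C6 bond breaks, and the B3-O7 bond forms. C6-C8 rises to a double bond, and C8-O7 drops to a single bond. The two methoxy groups, the two hydrogen atoms on C6 and the fluorinated benzene ring appear unchanged on both sides of the arrow, each on the atom that bears it in the reactant. New in the product are a boron atom bearing three oxygen atoms, an oxygen bridge from B3 to C8, and a terminal methylene end at C6.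

Both barriers count from the reactant at its lowest located minimum, at B3LYP-D3(BJ)/def2-SVP in the gas phase, with geometries and harmonic frequencies of that level; in this class one molecule passes through the saddle point. Added here is the change in zero-point energy, the energy that a molecule's vibrations keep even at absolute zero. This reaction's barrier: 26.3 kcal/mol in electronic energy, 24.5 kcal/mol with zero-point energy; the correction is -1.8 kcal/mol. 59 reactions of the class are counted: their median correction is -0.8 kcal/mol, and four of five run from -2.0 kcal/mol to -0.1 kcal/mol. Taking 0.8 kcal/mol off the electronic barrier of each of these reactions gave the one with zero-point energy to within 1.2 kcal/mol in at least four cases in five: the margin to keep. 26.3 kcal/mol less 0.8 kcal/mol leaves 25.5 kcal/mol; computed: 24.5 kcal/mol; the gap, 1.0 kcal/mol, lies inside the margin.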